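`CC(=O)[C:5]#[N+:3][O-:1].NC(=O)[CH:6]=[CH2:2]`

Five atoms carry the whole change in this step: O1, N3 and C5 of `CC(=O)[C:5]#[N+:3][O-:1]`, and C6 and C2 of `NC(=O)[CH:6]=[CH2:2]`. At the saddle point these reacting atoms form a ring of five. The drawn structures say what has to happen. O1 bears the formal negative charge and N3 the positive one, and C5 holds the acetyl group. In the alkene, C6 carries the carboxamide group and C2 is the methylene end. Two bonds form: C5-C6 closes between the two substituted carbons, and O1-C2 closes between the oxygen and the methylene end. Within the same step C5-N3, drawn triple, is drawn double in the product, and C6-C2 drops to a single bond. The product is `CC(=O)[C:5]1=[N:3][O:1][CH2:2][C@@H:6]1C(N)=O`, in which the acetyl and carboxamide groups stand on neighbouring ring carbons.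

The structures leave the energies open. How high does the saddle point lie above the two separate molecules, and how much does that number depend on the level at which it is evaluated? A convention is needed at this point: unless something else is named, an energy here is an electronic energy at B3LYP-D3(BJ)/def2-SVP in the gas phase, and a barrier is counted from the separated molecules. The saddle point and the minima on both sides were optimised at that level, and every other level enters as a single point on those structures.

At the geometry's own level the calculation finds a barrier of 1.3 kcal/mol in electronic energy above the separated molecules at B3LYP-D3(BJ)/def2-SVP in the gas phase. The ring closure comes with a -51.7 kcal/mol reaction energy in electronic energy between the separate, relaxed molecules of the two sides at B3LYP-D3(BJ)/def2-SVP in the gas phase.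

The nearest relative by name keeps the basis set and leaves out the correction term. Here the result is a barrier of 8.6 kcal/mol in electronic energy above the separated molecules at B3LYP/def2-SVP//B3LYP-D3(BJ)/def2-SVP in the gas phase. Against the starting level, going from B3LYP-D3(BJ)/def2-SVP to B3LYP/def2-SVP//B3LYP-D3(BJ)/def2-SVP, in electronic energy in the gas phase, raises the barrier, counted from the separated molecules, by 7.3 kcal/mol. The accompanying value for the whole step is a -44.7 kcal/mol reaction energy in electronic energy between the separate, relaxed molecules of the two sides at B3LYP/def2-SVP//B3LYP-D3(BJ)/def2-SVP in the gas phase.

What do the two levels with the other basis set give? For the first of them the computed value is a barrier of 4.6 kcal/mol in electronic energy above the separated molecules at PBE0-D3(BJ)/def2-TZVP//B3LYP-D3(BJ)/def2-SVP in the gas phase. Set beside the geometry's own level, going from B3LYP-D3(BJ)/def2-SVP to PBE0-D3(BJ)/def2-TZVP//B3LYP-D3(BJ)/def2-SVP, in electronic energy in the gas phase, raises the barrier, counted from the separated molecules, by 3.3 kcal/mol. This level yields a -54.6 kcal/mol reaction energy in electronic energy between the separate, relaxed molecules of the two sides at PBE0-D3(BJ)/def2-TZVP//B3LYP-D3(BJ)/def2-SVP in the gas phase.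

The remaining level returns a -51.7 kcal/mol reaction energy in electronic energy between the separate, relaxed molecules of the two sides at ωB97X-D/def2-TZVP//B3LYP-D3(BJ)/def2-SVP in the gas phase. For the saddle point it has a barrier of 9.0 kcal/mol in electronic energy above the separated molecules at ωB97X-D/def2-TZVP//B3LYP-D3(BJ)/def2-SVP in the gas phase. As for the difference, going from B3LYP-D3(BJ)/def2-SVP to ωB97X-D/def2-TZVP//B3LYP-D3(BJ)/def2-SVP, in electronic energy in the gas phase, raises the barrier, counted from the separated molecules, by 7.7 kcal/mol.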